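What changes in this step, and how far does its barrier depend on the kind of calculation? Start with the groups that the drawing puts on the reacting atoms: `C/[N:2]=[N+:1](\C)[N-:5]c1ccccc1.CO[C:9]#[CH:4]>>CO[C:9]1=[CH:4][N:5](c2ccccc2)[N:1](C)[N:2]1C`. The step drawn here, read from left to right, is a 1,3-dipolar cycloaddition of an azimine to an alkyne.

Take the azimine, `C/[N:2]=[N+:1](\C)[N-:5]c1ccccc1`. It holds a chain of three nitrogens, N2, N1 and N5. N2, at one end, carries a methyl group and is joined to N1 by a double bond. N1, in the middle, carries a second methyl group and the formal positive charge. N5, at the other end, carries a phenyl group and the formal negative charge. The phenyl ring is bound to N5 directly, with no atom between them.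

Now the alkyne, `CO[C:9]#[CH:4]`. Its two carbons are joined by a triple bond, and their substituents differ. C9 carries a methoxy group through its oxygen, and C4 carries a hydrogen atom.

Next, pair the ends of the two molecules. N2 meets the methoxy-bearing carbon C9, and N5 meets the hydrogen-bearing carbon C4. N2-C9 forms and N5-C4 forms, so two new bonds link the molecules. N2-N1 drops to a single bond. The triple bond C9-C4 drops to a double bond. N1-N5 is drawn as a single bond on both sides of the arrow.

The product, `CO[C:9]1=[CH:4][N:5](c2ccccc2)[N:1](C)[N:2]1C`, holds a new five-membered ring made of N2, N1, N5, C4 and C9. It carries no formal charges as drawn, and each ring atom keeps the group it brought: methyl on N2 and N1, phenyl on N5, hydrogen on C4 and methoxy on C9.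

The geometries come from B3LYP-D3(BJ)/def2-SVP; the barriers, electronic energies in the gas phase, count from the separated molecules. This step's barrier is 17.6 kcal/mol at M06-2X/def2-TZVP and 16.2 kcal/mol at ωB97M-V/def2-TZVP: it moves by -1.4 kcal/mol. For that change the class's median is -0.9 kcal/mol over 255 steps computed alike; eight of ten lie between -1.7 kcal/mol and -0.2 kcal/mol; this step lies inside that span. What to allow for on a next step of this class computed alike: 0.8 kcal/mol around the barrier at M06-2X/def2-TZVP with the class's median added, as in eight of ten or more of these steps. For this step too the sum came within the allowance: 16.7 kcal/mol, 0.5 kcal/mol from its barrier at ωB97M-V/def2-TZVP.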